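Two bonds have to be made in `c1ccc([N-:9][N+:7]#[CH:1])cc1.FC(F)(F)C[C:2]#[CH:3]>>FC(F)(F)C[c:2]1[cH:1][n:7][n:9](-c2ccccc2)[cH:3]1`: C1-C2 and N9-C3, and none has to be broken outright. The step drawn here, read from left to right, is a 1,3-dipolar cycloaddition of a nitrile imine to an alkyne. The left side holds two molecules. The nitrile imine contains a chain of three reacting atoms, C1, N7 and N9: C1 carries one hydrogen and is joined to N7 by a triple bond, N7 bears the formal positive charge, and N9 bears the formal negative charge and a phenyl group. Its partner is a terminal alkyne: the triple bond C2-C3 ends at C3, which carries one hydrogen, while C2 carries a methylene group bonded to a trifluoromethyl group. The right side holds one neutral molecule, a pyrazole. Of the two ways in which the alkyne carbons can pair with C1 and N9, the drawing joins the substituted carbon C2 to C1 and the hydrogen-bearing carbon C3 to N9. The new ring has five atoms, in the sequence N9, N7, C1, C2, C3. C1-N7 and C2-C3, each triple on the left, stand as double bonds in the Kekulé form of this ring. The formal charges of N7 and N9 are absent from the product as drawn. Each reaction energy is the difference between the separate, relaxed molecules of the two sides: what the product side has, less what the reactant side has; the class is one in which two molecules become one; the level is B3LYP-D3(BJ)/def2-SVP in the gas phase, for geometries and harmonic frequencies too; each species counts as an ideal gas at 1 atm, 298.15 K. This step's reaction energy: -109.7 kcal/mol in electronic energy, -90.6 kcal/mol in free energy; the correction is +19.1 kcal/mol. Two molecules end as one, so free motion has turned into vibration: the entropy term alone comes to +14.0 kcal/mol; the remaining +5.1 kcal/mol of the correction comes from zero-point energy and thermal enthalpy. Leaving the class aside and counting all 22,021 computed steps in which two molecules become one, none larger than 28 non-hydrogen atoms, the middle one of the corrections is +18.1 kcal/mol; four in five stay between +16.1 kcal/mol and +19.7 kcal/mol; without a class to go by, the estimate is the electronic reaction energy plus 18.1 kcal/mol, give or take 2.0 kcal/mol. That count is mostly of cycloadditions, though, and a whole class of any kind can lie outside its margin, often at about 15 kcal/mol. In this one class 384 steps are counted: median correction +20.0 kcal/mol, four fifths of them between +18.5 kcal/mol and +21.5 kcal/mol; this step lies inside that range. The class's rule gives a further step's reaction energy in free energy as its electronic reaction energy plus 20.0 kcal/mol, give or take 1.5 kcal/mol (how far that range reaches from its median); what the margin covers is the correction's spread, not the error of a reaction energy. Worked on this step, the rule by the count of molecules gives -91.6 kcal/mol; computed: -90.6 kcal/mol; 1.0 kcal/mol apart, inside the count's margin of 2.0 kcal/mol. By the class's median, -109.7 kcal/mol plus 20.0 kcal/mol, the estimate for this step is -89.7 kcal/mol: a gap of 0.9 kcal/mol to the computed -90.6 kcal/mol, inside the class's margin of 1.5 kcal/mol; the nearer estimate is the class's.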